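`C[CH:3]=[O:2].C/[CH:5]=[CH:7]\O`

The ring of atoms in which the bonds change holds four atoms at the saddle point, C3, O2, C5 and C7, in the reaction `C[CH:3]=[O:2].C/[CH:5]=[CH:7]\O>>C[C@@H:3]1[O:2][C@@H:5](C)[CH:7]1O`. A class here gathers steps in which the same bonds change; in this step a carbon-carbon bond forms, a carbon-oxygen bond forms, a carbon-carbon double bond becomes a single bond and a carbon-oxygen double bond becomes a single bond; its fellow members are steps that start from two molecules, from a public data set, recomputed here. Of a structure only the changing bonds, and which of them have an atom in common, decide on membership; 10 non-hydrogen atoms is the largest member's size. One molecule is acetaldehyde: C3 bears a methyl group and a hydrogen and is double-bonded to O2, the carbonyl oxygen. The other is an enol, drawn with its methyl and hydroxyl groups cis across the double bond between C5 and C7: C5 bears the methyl group and a hydrogen, and C7 bears the hydroxyl group and a hydrogen. Between the two molecules, C3-C7 forms, joining the carbonyl carbon to the alkene carbon with the hydroxyl group. O2-C5 forms as well, joining the carbonyl oxygen to the alkene carbon with the methyl group. C7-C5 drops to a single bond, and C3-O2 drops to a single bond. The new ring in the product is an oxetane, with O2 as its ether oxygen between C3 and C5. In that ring C3 and C5 each bear a methyl group and a hydrogen, and C7 bears the hydroxyl group and a hydrogen. C3 and C5 are drawn as defined stereocentres, and C7 is drawn with no defined configuration. The two barriers are taken from the separated molecules; one level serves throughout, B3LYP-D3(BJ)/def2-SVP in the gas phase, for geometries and harmonic frequencies too; in this class two molecules meet at the saddle point. Zero-point energy is what a molecule's vibrations keep at absolute zero; a barrier takes in its change from starting point to saddle point. This step's barrier: 55.4 kcal/mol in electronic energy, 56.0 kcal/mol with zero-point energy; the correction is +0.6 kcal/mol. 181 of this class's steps give a median correction of +1.0 kcal/mol; their middle four fifths span +0.1 kcal/mol to +2.0 kcal/mol; the step told here lies inside that range. To estimate a further step of this class, add 1.0 kcal/mol to its electronic barrier and expect to be within 1.0 kcal/mol, as for at least four in five counted steps. 55.4 kcal/mol plus 1.0 kcal/mol makes 56.4 kcal/mol; computed: 56.0 kcal/mol; the gap, 0.4 kcal/mol, lies inside the margin.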